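I start with what is drawn. The diene is `N#C[c:1]1[cH:6][cH:9]o[cH:8]1`, a five-membered ring with one oxygen. Its cyano group sits on C1, an inner carbon of the diene. C8 and C9 both flank the ring oxygen. The partner is `[CH2:4]=[CH:3]C(N)=O`, an alkene whose C3 bears the amide group, while C4 is a plain methylene end. I commit to the bonds. C9-C3 forms. C8-C4 forms. C6-C1 rises to a double bond, and C3-C4 drops to a single bond. The product is `N#CC1=C[C@H]2O[C@@H]1C[C@@H]2C(N)=O`, a bicycle with an oxygen bridge, and the cyano group ends up on its alkene. At the saddle point the reacting atoms form a ring of six, and the shape is exo with the amide s-cis.

What would one expect from the structures alone? The forecaster reasoned that the cyano group would leave the diene a poorer match for this alkene. It thought the amide carbonyl should be the main help on the other side. The forecaster argued that the oxygen ring would give up its special stability on the way. It therefore expected a barrier in the middle of the usual range for such additions, pushed up slightly by the cyano group. The forecaster judged that the product should be only mildly stabilised, and it expected the bare electronic energy to flatter that somewhat.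

Now I need an energy, and a convention for it: energies are given in electronic energy at ωB97M-V/def2-TZVP//B3LYP-D3(BJ)/def2-SVP in the gas phase, unless something else is named, and a barrier is counted from the separated molecules. For the climb to the saddle point the calculation finds a barrier in electronic energy above the separated molecules at ωB97M-V/def2-TZVP//B3LYP-D3(BJ)/def2-SVP in the gas phase that comes to 19.5 kcal/mol. On that height, the blind forecast of 21.5 kcal/mol for the barrier in electronic energy above the separated molecules at ωB97M-V/def2-TZVP//B3LYP-D3(BJ)/def2-SVP in the gas phase lies 2.0 kcal/mol over the calculated value and counts as a hit. Across the whole step I get a -16.3 kcal/mol reaction energy in electronic energy between the separate, relaxed molecules of the two sides at ωB97M-V/def2-TZVP//B3LYP-D3(BJ)/def2-SVP in the gas phase. The blind forecast of -12.0 kcal/mol for the reaction energy in electronic energy between the separate, relaxed molecules of the two sides at ωB97M-V/def2-TZVP//B3LYP-D3(BJ)/def2-SVP in the gas phase lies 4.3 kcal/mol over the calculated value.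

That was one kind of energy. I walk through the others. With the vibrations at rest included, going from electronic energy to electronic energy with zero-point energy at B3LYP-D3(BJ)/def2-SVP in the gas phase raises the barrier, counted from the separated molecules, by 1.6 kcal/mol. Next comes the enthalpy of activation, which is the heat content of the saddle point minus that of the starting molecules, thermal energy included. Here going from electronic energy to enthalpy at B3LYP-D3(BJ)/def2-SVP in the gas phase moves the barrier, counted from the separated molecules, by 0.8 kcal/mol, which counts as about the same. Then free energy: going from electronic energy to free energy (harmonic, 1 atm) at B3LYP-D3(BJ)/def2-SVP in the gas phase raises the barrier, counted from the separated molecules, by 14.6 kcal/mol. Treating the low modes with care, the same saddle point shows a barrier in free energy (low modes after Grimme, 1 atm) above the separated molecules at ωB97M-V/def2-TZVP//B3LYP-D3(BJ)/def2-SVP in the gas phase that comes to 34.7 kcal/mol. Changing the standard state, I read a barrier in free energy (low modes after Grimme, 1 M) above the separated molecules at ωB97M-V/def2-TZVP//B3LYP-D3(BJ)/def2-SVP in the gas phase that comes to 32.8 kcal/mol.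

Last question: from where do I count? With the other starting point, the calculation has a barrier in electronic energy above the complex of the two partners at ωB97M-V/def2-TZVP//B3LYP-D3(BJ)/def2-SVP in the gas phase that comes to 24.7 kcal/mol. At the level of the geometries, counted from the complex of the two partners the barrier in electronic energy at B3LYP-D3(BJ)/def2-SVP in the gas phase is 6.8 kcal/mol higher than counted from the separated molecules. One caution: in a basis of this size each partner borrows the other's basis functions once the two are close, which lowers the complex and the transition state by a few kcal/mol against the separated molecules (basis-set superposition).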